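`CC(C)[C:4](/[CH:9]=[C:8](/C)[O:7][C:1](C)=O)=[O:5]`

A forecaster working from the drawn structures alone could read the connectivity of this step, along with the list of changing bonds, the level and the medium. Nothing from the calculation was in view: neither how high the barrier stands, nor how long the two bonds at C1 are at the saddle point, nor what the transition state looks like.

In the reactant `C[C:1](=O)[O:7]/[C:8](C)=[CH:9]\[C:4](=[O:5])C(C)C`, an acetyl group sits on O7, and O7 is bound to C8, the carbon that bears the methyl group. C9 links C8 to C4, which bears the isopropyl group and the ketone oxygen O5. In the product `C[C:8](=[O:7])/[CH:9]=[C:4](\[O:5][C:1](C)=O)C(C)C`, the acetyl group stands on O5, and C8 has become the ketone carbon. The atoms O5, C4, C9, C8 and O7 form an unbroken chain on both sides of the reaction. C1, the carbonyl carbon of the acetyl group, is bound to one end of this chain in each structure: to O7 in the reactant and to O5 in the product. O5-C1 forms and O7-C1 breaks. C4-C9 rises to a double bond, and C8-O7 rises to a double bond. O5-C4 drops to a single bond, and C9-C8 drops to a single bond.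

The forecaster reasoned that the step was an intramolecular acyl transfer, with the acetyl group walking from one oxygen to the other. It reasoned that O5 would attack C1 as O7 departed. It pictured C1 at the saddle point as partly bound to both oxygens. The forecaster expected long partial bonds from C1 to both O5 and O7. The forecaster argued that the two oxygens were equivalent in kind. It also judged that reactant and product would lie close in energy. The forecaster concluded that the transition state would be central because nothing would push it toward either end of the path. The barrier was thought to be the price of passing through a pseudo-tetrahedral C1 and to be thermally accessible.

The calculation begins with the form of the reaction coordinate. The path has a single stage, and along the path O7-C1 and O5-C1 change together. The bond that breaks starts from an O7-C1 distance of 1.39 Å at the reactant end of the path, and the bond that forms ends at an O5-C1 distance of 1.39 Å at the product end of the path. Between these two structures lies the saddle point, with an O5-C1 distance of 1.74 Å at the transition state. The forecast of 1.95 Å for O5-C1 was 0.21 Å too long. The other bond at C1 has an O7-C1 distance of 1.73 Å. The forecast of 1.90 Å for O7-C1 was 0.17 Å too long. O5-C1 at the transition state, 1.74 Å, and O7-C1, 1.73 Å, are about the same.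

Distances alone leave the electronic structure of the saddle point open, and bond orders come in at this stage. Charges are IAO charges and bond orders are Wiberg bond orders in the IAO basis, at B3LYP-D3(BJ)/def2-SVP. The exchange at the acetyl carbon shows O5-C1 with a bond order of 0.47 at the transition state and O7-C1 with a bond order of 0.48. Along the chain, the bonds that end up double carry C4-C9 with a bond order of 1.35 and C8-O7 with a bond order of 1.40. The bonds of the chain that end up single carry O5-C4 with a bond order of 1.40 and C9-C8 with a bond order of 1.36. Measured against both ends of the path, O5-C1 stands at 48% of its change in bond order, and O7-C1 stands at 51% of its change in bond order. The two forming and breaking bonds have made 49% of their change in bond order on average, with a synchronicity of 0.97 at the transition state. The blind forecast that the transition state would be central holds: the saddle point is central.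

Charges on the three atoms of the exchange come next. The optimised reactant has O5 with a charge of -0.44 e at the reactant end of the path, O7 with a charge of -0.33 e and C1 with a charge of 0.54 e. The saddle point has O5 with a charge of -0.39 e at the transition state, O7 with a charge of -0.39 e and C1 with a charge of 0.55 e.

With the structures settled, the energies remain, and what follows is electronic energy at ωB97M-V/def2-TZVP on geometries from B3LYP-D3(BJ)/def2-SVP in the gas phase wherever nothing else is named, with each barrier counted from the reactant at its lowest located minimum. Between the two sides of the step stands a reaction energy of -0.1 kcal/mol in electronic energy between the separate, relaxed molecules of the two sides at ωB97M-V/def2-TZVP//B3LYP-D3(BJ)/def2-SVP in the gas phase. Two continuum treatments test the effect of the surrounding medium. Going from the gas phase to the SMD (solvation model based on density) continuum model of acetonitrile at B3LYP-D3(BJ)/def2-SVP, in electronic energy, moves the barrier, counted from the reactant at its lowest located minimum, by 0.2 kcal/mol, which counts as about the same. For the second solvent, going from the gas phase to the SMD (solvation model based on density) continuum model of toluene at B3LYP-D3(BJ)/def2-SVP, in electronic energy, moves the barrier, counted from the reactant at its lowest located minimum, by 0.3 kcal/mol, which counts as about the same. The question of the barrier itself remains. Keeping the structures of the saddle point and of the minima on both sides as B3LYP-D3(BJ)/def2-SVP gave them, the barrier in electronic energy above the reactant at its lowest located minimum in the gas phase is 12.8 kcal/mol at B3LYP-D3(BJ)/def2-SVP, 12.4 kcal/mol at B3LYP-D3(BJ)/6-31G(d), 16.7 kcal/mol at M06-2X/def2-TZVP, 15.1 kcal/mol at ωB97X-D/def2-TZVP and 14.5 kcal/mol at ωB97M-V/def2-TZVP. The blind forecast of 27.0 kcal/mol for the barrier in electronic energy above the reactant at its lowest located minimum at ωB97M-V/def2-TZVP//B3LYP-D3(BJ)/def2-SVP in the gas phase was 12.5 kcal/mol too high.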